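A: The drawn step is `C(C#C)[N:6](CC#C)[C@]12O[C@H]3C[C@H](c4ccccc4[C@@H](C1)C3)C2.C=C[CH2:9][Br:1]>>c1ccc2c(c1)[C@@H]1C[C@@H]3C[C@H]2C[C@@](O3)(C1)[N+:6]([CH2:9]C=C)(CC#C)CC#C.[Br-:1]`. Call the molecule that holds N6 the substrate, and the other one the allyl bromide. N6 bears two methylene arms, each ending in an alkyne, and a ring carbon that also carries the ring oxygen and has no hydrogen. C9 is a methylene with bromine on one side and a vinyl group on the other.

B: The change drawn is a substitution of halide by a tertiary amine.

A: N6-C9 forms and C9-Br1 breaks. The alkynes, the benzene ring, the ring oxygen and the vinyl group appear unchanged on both sides of the arrow. In the product N6 has four carbon neighbours, and bromide stands apart as an anion.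

B: Three carbon groups sit on N6, and one of them is that ring carbon. How close does N6 come to C9 in the transition structure, and how far has bromine moved from C9 there?

A: The allyl bromide has C9-Br1 of length 1.96 Å at the reactant end. The calculation then shows N6-C9 at 1.94 Å and C9-Br1 at 2.69 Å at the transition state. On the other side of the saddle point, the product has an N6-C9 separation of 1.54 Å at the end of the path.

B: Do N6, C9 and Br1 lie on a straight line at the transition state?

A: The optimised structure shows an angle N6-C9-Br1 of 160° in the transition state.

B: Lengths of different bonds are hard to compare directly. How much of each bond is present at the transition state?

A: On this question, bond orders (Wiberg) and charges were taken from GFN2-xTB. The computed values are an N6-C9 bond order of 0.42 at the transition state and a C9-Br1 bond order of 0.36.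

B: Which of the two molecules gives electrons?

A: In the calculation, the substrate has given up charge at the transition state, and the allyl bromide has taken up charge at the transition state.

B: How high is the barrier for this step?

A: For the energy, the zero is the isolated molecules, in gas-phase free energy (low modes after Grimme, at 298 K and 1 atm), if nothing else is said. A neural network potential named OrbMol v2 yielded both geometries and energies. The step has a 42.2 kcal/mol barrier. The path was traced from a single initial conformer. The potential approximates ωB97M-V/def2-TZVPD.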